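Given only `C1CC1[C:1]#[N+:9][O-:4].CC[C:3]#[C:8]C>>CC[c:3]1[o:4][n:9][c:1](C2CC2)[c:8]1C`, the first thought would be that the alkyne looks unactivated. As drawn, from left to right, this step is a 1,3-dipolar cycloaddition of a nitrile oxide to an alkyne. Here partner A is `[O-:4][N+:9]#[C:1]C1CC1`, which bears C1, O4 and N9, and partner B is `C[C:8]#[C:3]CC`, which bears C3 and C8. In partner A, C1 is triply bonded to N9, N9 carries O4, and the formal charges are plus on N9 and minus on O4. C1 also bears a cyclopropyl group. In partner B, C3 and C8 share the triple bond, with an ethyl group on C3 and a methyl group on C8. The product has a five-membered ring that runs C3, O4, N9, C1, C8. Two new bonds close that ring, C1-C8 and O4-C3.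

The forecaster reasoned that an alkyne like this one would need more of a push than alkynes carrying electron-withdrawing groups. It expected the two alkyl groups on the triple bond to add some further cost. The forecaster thought the cyclopropyl group on C1 would be a mild donor that would help only slightly. From these points it judged how high the barrier should be.

Then came the shape of the transition state. The forecaster mistook C1 for the nucleophilic end of the dipole, which in a nitrile oxide is the oxygen, and so reasoned that C1-C8 should be the shorter of the two partial bonds. It argued that the carbon-oxygen contact should stay longer, since oxygen should bond more weakly at this stage. The forecaster reasoned that the step should be strongly exothermic because an aromatic ring would form from a triple bond and a dipole, and that the transition state should therefore lie early.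

Now to the calculation. In the calculation the path runs in one stage, with a single imaginary frequency of 413i cm-1 at its transition state. Within that motion, C1-C8 makes up 70% of the stretching of the two forming bonds in the imaginary mode, and O4-C3 makes up 30% of the stretching of the two forming bonds in the imaginary mode.

Before any heights, a look at the orbitals of the two molecules. Partner A has the HOMO of partner A at -6.5 eV at B3LYP-D3(BJ)/def2-SVP and the LUMO of partner A at 0.4 eV at B3LYP-D3(BJ)/def2-SVP. Partner B has the HOMO of partner B at -6.7 eV at B3LYP-D3(BJ)/def2-SVP and the LUMO of partner B at 1.2 eV at B3LYP-D3(BJ)/def2-SVP. Setting each filled orbital against the empty one of the other molecule, the gap from the HOMO of partner B to the LUMO of partner A at B3LYP-D3(BJ)/def2-SVP, 7.2 eV, is smaller than the gap from the HOMO of partner A to the LUMO of partner B at B3LYP-D3(BJ)/def2-SVP, 7.8 eV.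

Next come the energies. Here the level is PBE0-D3(BJ)/def2-TZVP//B3LYP-D3(BJ)/def2-SVP in the gas phase, energies are told in electronic energy and a barrier is measured from the separated molecules, save where something else is named. From one side of the equation to the other, the computed figure is a reaction energy of -83.0 kcal/mol between the separate, relaxed molecules of the two sides, in electronic energy at PBE0-D3(BJ)/def2-TZVP//B3LYP-D3(BJ)/def2-SVP in the gas phase.

The climb to the transition state is the number a synthetic chemist asks for, and the calculation arrives at a barrier that comes to 14.8 kcal/mol above the separated molecules, in electronic energy at PBE0-D3(BJ)/def2-TZVP//B3LYP-D3(BJ)/def2-SVP in the gas phase. The blind forecast of 13.0 kcal/mol for the barrier in electronic energy above the separated molecules at PBE0-D3(BJ)/def2-TZVP//B3LYP-D3(BJ)/def2-SVP in the gas phase was 1.8 kcal/mol too low, which counts as a hit.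

Turn now to the geometry at the top of that climb, beginning with the carbon-carbon contact. The optimised structure has a C1-C8 distance of 2.25 Å at the transition state, against a C1-C8 distance of 1.44 Å at the product end of the path. The blind forecast of 2.22 Å for C1-C8 at the transition state was 0.03 Å too short, which counts as a hit.

The carbon-oxygen contact is the other one to check. Here the computed structure shows an O4-C3 distance of 2.35 Å, against an O4-C3 distance of 1.35 Å at the product end of the path. The blind forecast of 2.36 Å for O4-C3 at the transition state was 0.01 Å too long, which counts as a hit.

Distances are one measure, and electrons shared are another. The bond orders are of Wiberg's kind, in the IAO basis and the charges are IAO charges, at B3LYP-D3(BJ)/def2-SVP. At the transition state, the bond order of O4-C3 at the transition state, 0.19, is smaller than that of C1-C8, 0.25. The three bonds already present in the reactants stand at a bond order of 1.40 for N9-O4 at the transition state, a bond order of 2.11 for C1-N9 and a bond order of 2.54 for C8-C3.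

The charges on the four atoms of the new bonds can be read from the reactant end to the transition state. O4 carries -0.38 e on O4 at the reactant end of the path, then -0.34 e on O4 at the transition state. C3 carries -0.06 e on C3 at the reactant end of the path, then -0.01 e on C3 at the transition state. C1 carries -0.01 e on C1 at the reactant end of the path, then 0.02 e on C1 at the transition state. C8 carries -0.08 e on C8 at the reactant end of the path, then -0.10 e on C8 at the transition state.

That leaves the question of how far along the path the top of the climb stands. C1-C8 stands at 21% of its change in bond order, and O4-C3 stands at 16% of its change in bond order. On average the two forming bonds stand at 19% of their change in bond order. The blind forecast that the transition state would be early holds: this is an early transition state.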